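`C[C:6]1=[CH:3][CH:7](O)[C:10](=[O:1])[CH:8]=[CH:4]1`

A: One bond has to break, C7-C10, and no bond forms. The reactant is `CC1=CC(O)C(=O)C=C1`, with labels `C[C:6]1=[CH:3][CH:7](O)[C:10](=[O:1])[CH:8]=[CH:4]1`. C7 bears the hydroxyl group and C10 is the carbonyl carbon, with O1 on it.

B: And the other bonds of that carbocycle?

A: They shift as drawn. C7-C3 rises to a double bond, C6-C3 drops to a single bond, C6-C4 rises to a double bond, C8-C4 drops to a single bond, and C10-C8 rises to a double bond. The methyl group stays on C6.

B: So the product is an open chain?

A: Yes, `C[C:6](/[CH:3]=[CH:7]\O)=[CH:4]/[CH:8]=[C:10]=[O:1]`. C10 now holds two double bonds, one to C8 and one to O1, and C7 ends the chain at the other side with its hydroxyl group.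

B: What does the saddle point look like?

A: There the reacting atoms form a ring of six atoms: C7, C3, C6, C4, C8 and C10.

B: Then the open questions are these. How high is the climb to that saddle point, and how does the number move when the level changes while the structures stay as they were optimised?

A: The convention comes ahead of any energy: the level is B3LYP-D3(BJ)/def2-SVP in the gas phase and the energies are given in electronic energy, unless something else is named; a barrier is counted from the minimum at the reactant end of the path.

B: Start with the level that found the geometries.

A: For the ring opening the calculation gives a barrier of 39.4 kcal/mol in electronic energy above the minimum at the reactant end of the path at B3LYP-D3(BJ)/def2-SVP in the gas phase. Between the end points it gives a reaction energy of 19.9 kcal/mol in electronic energy between the minima at the two ends of the path at B3LYP-D3(BJ)/def2-SVP in the gas phase.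

B: Now the next functional, as a single point on each of those structures.

A: The calculation gives a barrier of 43.4 kcal/mol in electronic energy above the minimum at the reactant end of the path at M06-2X/def2-TZVP//B3LYP-D3(BJ)/def2-SVP in the gas phase. As for the shift, going from B3LYP-D3(BJ)/def2-SVP to M06-2X/def2-TZVP//B3LYP-D3(BJ)/def2-SVP, in electronic energy in the gas phase, raises the barrier, counted from the minimum at the reactant end of the path, by 4.0 kcal/mol. The open chain comes out with a reaction energy of 19.1 kcal/mol in electronic energy between the minima at the two ends of the path at M06-2X/def2-TZVP//B3LYP-D3(BJ)/def2-SVP in the gas phase.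

B: And the third functional, treated the same way?

A: Here the calculation gives a barrier of 45.3 kcal/mol in electronic energy above the minimum at the reactant end of the path at ωB97M-V/def2-TZVP//B3LYP-D3(BJ)/def2-SVP in the gas phase. For the two ends it gives a reaction energy of 21.7 kcal/mol in electronic energy between the minima at the two ends of the path at ωB97M-V/def2-TZVP//B3LYP-D3(BJ)/def2-SVP in the gas phase.

B: What is the shift against the geometry's own level?

A: By the calculation, going from B3LYP-D3(BJ)/def2-SVP to ωB97M-V/def2-TZVP//B3LYP-D3(BJ)/def2-SVP, in electronic energy in the gas phase, raises the barrier, counted from the minimum at the reactant end of the path, by 5.9 kcal/mol.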